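What happens between these two molecules in this step, and how high is its barrier?

Here is the step as drawn: `COC(=O)[N-:4][N+:3](C)=[CH2:6].Cl[C:9]#[CH:2]>>COC(=O)[N:4]1[N:3](C)[CH2:6][C:9](Cl)=[CH:2]1`. The step drawn here, read from left to right, is a 1,3-dipolar cycloaddition of an azomethine imine to an alkyne. Begin with what sits on the reacting atoms. N4 carries the formal negative charge and a methoxycarbonyl group. Its neighbour N3 carries the formal positive charge and a methyl group, and it is double-bonded to C6, a methylene end. In the alkyne, C9 bears the chlorine and C2 bears the hydrogen. Two bonds form: C6-C9 joins the methylene end to the chlorine-bearing carbon, and N4-C2 joins the other nitrogen end to the hydrogen-bearing carbon. C6-N3 drops to a single bond, and the triple bond C9-C2 drops to a double bond. What is new in the product is a neutral five-membered ring: both nitrogens now have three single bonds, C6 is a methylene between N3 and C9, and the ring's one double bond carries the chlorine at C9.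

On geometries from B3LYP-D3(BJ)/def2-SVP throughout: electronic energies in the gas phase, with barriers from the separated molecules. This step's barrier reads 5.2 kcal/mol at B3LYP-D3(BJ)/def2-SVP and 8.4 kcal/mol at B3LYP-D3(BJ)/def2-TZVP, a move by +3.2 kcal/mol. Eight of ten of the 54 steps of its class computed alike show a move between +2.9 kcal/mol and +4.3 kcal/mol, with a median of +3.3 kcal/mol: this step lies inside that span. For a next step of this class computed alike, add the class's median to its barrier at B3LYP-D3(BJ)/def2-SVP and allow 1.0 kcal/mol either way for the barrier at B3LYP-D3(BJ)/def2-TZVP: in the class itself that held for eight of ten or more of the steps. If nothing is added, this step's barrier at B3LYP-D3(BJ)/def2-SVP is 3.2 kcal/mol off the one at B3LYP-D3(BJ)/def2-TZVP; adding the median gives 8.5 kcal/mol and leaves 0.1 kcal/mol: within the allowance. This step is itself among the 54 steps counted.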